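The bonds to make and break come straight off the board, so let us write the step out: `C[C:7]#[C:5]C.COC(=O)C[S:4][OH:3]>>COC(=O)C[S@:4](/[C:5](C)=[CH:7]/C)=[O:3]`. C7-H3 forms, C5-S4 forms and O3-H3 breaks. C7-C5 is drawn triple in the alkyne and double in the product, and S4-O3 goes from single to double.

Let us walk through the partners slowly. On the left, the alkyne has a methyl group on each of C5 and C7. In the other molecule, S4 is bonded to O3 and to a methylene carbon, and that methylene carbon carries the methyl ester group. H3 is on O3. On the right, S4 holds O3, the methylene carbon and C5, while C7 holds the former H3 and its methyl group. So H3 has gone from O3 to C7, and S4 has taken up C5, in the same step. The step drawn here, read from left to right, is a syn addition of a sulfenic acid to an alkyne over five centres, giving the vinyl sulfoxide.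

The saddle point and the minima on both sides are optimised at B3LYP-D3(BJ)/def2-SVP, in gas phase. Each of the four other levels on our board is a single point on those structures. We have three questions to put. How high is the saddle point at the level of its own optimisation? What does each of the other levels give for it? And what does the reaction energy come to at each of them?

Before any number, the level is B3LYP-D3(BJ)/def2-SVP in the gas phase, the energies are given in electronic energy and a barrier is counted from the separated molecules, unless something else is named. At the level of the optimisation itself, the calculation finds a barrier that comes to 11.5 kcal/mol above the separated molecules, in electronic energy at B3LYP-D3(BJ)/def2-SVP in the gas phase. We keep the name of that level and change the basis set, and we have a barrier that comes to 11.1 kcal/mol above the separated molecules, in electronic energy at B3LYP-D3(BJ)/6-31G(d)//B3LYP-D3(BJ)/def2-SVP in the gas phase. Our next single point brings a barrier that comes to 10.3 kcal/mol above the separated molecules, in electronic energy at PBE0-D3(BJ)/def2-SVP//B3LYP-D3(BJ)/def2-SVP in the gas phase. Then we turn to the remaining pair of levels on the board, and the first of them has a barrier that comes to 18.2 kcal/mol above the separated molecules, in electronic energy at ωB97M-V/def2-TZVP//B3LYP-D3(BJ)/def2-SVP in the gas phase. Its neighbour gives a barrier that comes to 17.8 kcal/mol above the separated molecules, in electronic energy at ωB97X-D/def2-TZVP//B3LYP-D3(BJ)/def2-SVP in the gas phase.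

Now we look at the far end of the step, the product against the two starting molecules. The optimisation level has a reaction energy of -21.6 kcal/mol between the separate, relaxed molecules of the two sides, in electronic energy at B3LYP-D3(BJ)/def2-SVP in the gas phase. The second basis set gives a reaction energy of -26.2 kcal/mol between the separate, relaxed molecules of the two sides, in electronic energy at B3LYP-D3(BJ)/6-31G(d)//B3LYP-D3(BJ)/def2-SVP in the gas phase. Next on the board stands a reaction energy of -25.1 kcal/mol between the separate, relaxed molecules of the two sides, in electronic energy at PBE0-D3(BJ)/def2-SVP//B3LYP-D3(BJ)/def2-SVP in the gas phase. After that we write down a reaction energy of -25.6 kcal/mol between the separate, relaxed molecules of the two sides, in electronic energy at ωB97M-V/def2-TZVP//B3LYP-D3(BJ)/def2-SVP in the gas phase. The remaining entry is a reaction energy of -26.9 kcal/mol between the separate, relaxed molecules of the two sides, in electronic energy at ωB97X-D/def2-TZVP//B3LYP-D3(BJ)/def2-SVP in the gas phase.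

Let us go back to the barriers and set each one beside the value at the optimisation level, in the order we used. From B3LYP-D3(BJ)/def2-SVP to B3LYP-D3(BJ)/6-31G(d)//B3LYP-D3(BJ)/def2-SVP the barrier, counted from the separated molecules, moves by 0.4 kcal/mol: the two values count as about the same; both barriers are in electronic energy in the gas phase. On the next line of the board, from B3LYP-D3(BJ)/def2-SVP to PBE0-D3(BJ)/def2-SVP//B3LYP-D3(BJ)/def2-SVP the barrier, counted from the separated molecules, falls by 1.2 kcal/mol; both barriers are in electronic energy in the gas phase. Then, from B3LYP-D3(BJ)/def2-SVP to ωB97M-V/def2-TZVP//B3LYP-D3(BJ)/def2-SVP the barrier, counted from the separated molecules, rises by 6.7 kcal/mol; both barriers are in electronic energy in the gas phase. And for the remaining level, from B3LYP-D3(BJ)/def2-SVP to ωB97X-D/def2-TZVP//B3LYP-D3(BJ)/def2-SVP the barrier, counted from the separated molecules, rises by 6.3 kcal/mol; both barriers are in electronic energy in the gas phase.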